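`O=[C:6]=[CH:8]Br.CC(C)[CH:1]=[O:3]>>CC(C)[C@@H:1]1[C@@H:8](Br)[C:6](=O)[O:3]1`

`O=[C:6]=[CH:8]F.CC(C)[CH:1]=[O:3]>>CC(C)[C@H:1]1[C@H:8](F)[C:6](=O)[O:3]1`

As drawn, from left to right, either reaction is a [2+2] cycloaddition of a ketene with a carbonyl compound to a beta-lactone.

The single change between the two structures is the halogen on C8 of the ketene: the bromo member carries bromine there, and the fluoro member carries fluorine. The ketene is a short chain: C8 holds the halogen and one hydrogen and is double-bonded to C6, which is double-bonded to its own oxygen. In both members the partner is the same aldehyde, with an isopropyl group on the carbonyl carbon C1 and O3 as the carbonyl oxygen. Two bonds form, C8-C1 and C6-O3. C8-C6 drops to a single bond, and C1-O3 drops to a single bond. The halogen sits directly on C8, an atom that gains a bond. Each product is a beta-lactone with a four-membered ring. Bromine or fluorine stands on C8 of that ring, the isopropyl group stands on C1, and C6 is the carbonyl carbon.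

Gaps of 1.0 kcal/mol or less are left uncalled; each structure is optimised at B3LYP-D3(BJ)/def2-SVP, and the harmonic frequencies are computed on it at the same level; the level and the medium stay the same throughout: B3LYP-D3(BJ)/def2-SVP, in the gas phase; the two barriers have one kind of zero: the separated molecules; the free energies are for 298.15 K, each molecule taken as an ideal gas at 1 atm; from two separated molecules a barrier in free energy also counts the free motion that is lost when the two move as one at the saddle point, which the electronic energy leaves out.

In electronic energy, the bromo member has a barrier of 14.1 kcal/mol and the fluoro member one of 8.0 kcal/mol: the fluoro member has the lower one, by 6.1 kcal/mol.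

The bromo member comes to a barrier of 27.8 kcal/mol in free energy, the fluoro member to one of 21.6 kcal/mol; between the two lies a gap of 6.2 kcal/mol, the fluoro member being the lower.

The barriers move by +13.7 kcal/mol for the bromo member and by +13.6 kcal/mol for the fluoro member between electronic energy and free energy; with its sign, as the fluoro member's barrier less the bromo member's, the gap reads -6.1 kcal/mol and then -6.2 kcal/mol: a move of 0.1 kcal/mol.

Among 461 counted pairs that 357 reactions of the class form, the same change of the kind of energy moves a barrier by 14.1 kcal/mol in the median and a pair's gap by 0.3 kcal/mol, sizes without sign; eight of ten gaps move by 0.8 kcal/mol or less; of the 338 pairs whose gap is called in electronic energy, the order is kept in free energy by 325, turned round by none and too close to call for 13; the count holds this pair too.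

If a further pair of this class is in question, carry the gap over from electronic energy to free energy unchanged and allow 0.8 kcal/mol, which covers eight cases of ten; a barrier by itself moves by 14.1 kcal/mol in the median, at least twice as far as a gap (0.3 kcal/mol); how true the harmonic treatment is lies outside these numbers.

This pair's own move of the gap, 0.1 kcal/mol, lies within the 0.8 kcal/mol of eight in ten; the fluoro member has the lower barrier in electronic energy and in free energy alike: the order holds.

How often such an estimate holds was counted on some computed cases of the class; for further cases it may hold less often.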